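`O=S(=O)(c1ccccc1)[CH:1]=[N+:3]=[N-:9].CO[C:4]#[CH:8]>>CO[C:4]1=[CH:8][N:9]=[N:3][C@H:1]1S(=O)(=O)c1ccccc1`

`O=S(=O)(c1ccccc1)[CH:1]=[N+:3]=[N-:9].C[C:4]#[CH:8]>>C[C:4]1=[CH:8][N:9]=[N:3][C@@H:1]1S(=O)(=O)c1ccccc1`

Taken from left to right as drawn, the one reaction is a 1,3-dipolar cycloaddition of a diazo compound to an alkyne and so is the other.

One group separates the two reactions: the methoxy member has a methoxy group on C4, bound through its oxygen, and the methyl member has a methyl group there. On the left-hand side of each stand two molecules. One is the diazo compound, whose C1 carries a hydrogen and the phenylsulfonyl group and is doubly bonded to N3, with N9 at the end of the chain. The other is the alkyne, with C4 triply bonded to C8 and a hydrogen on C8. On the right-hand side of each stands one molecule, a five-membered ring running C1, N3, N9, C8, C4 and closing back to C1. Two bonds are new there: C1-C4 forms and N9-C8 forms. C1-N3 drops to a single bond. C4-C8, triple on the left-hand side, is a double bond on the right-hand side. No bond between labelled atoms is gone. The formal plus charge on N3 and the formal minus charge on N9 stand on the left-hand side alone. The changed group stands directly on C4, an atom whose bonds change, on each side: on the left-hand side C4 is an end of the alkyne, and on the right-hand side it is a ring carbon bonded to C1 and C8.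

Structures are not part of the comparison: reactants and products are those of B3LYP-D3(BJ)/def2-SVP, and so are the harmonic frequencies; two reaction energies within 1.0 kcal/mol of each other are too close to call; otherwise the more negative one is named as the lower; both reaction energies are defined alike: the difference between the separate, relaxed molecules of the two sides, with the left-hand side subtracted; the four reaction energies are computed at B3LYP-D3(BJ)/def2-SVP for the gas phase; free energy is meant at 298.15 K, with each molecule as an ideal gas at 1 atm; both reactions join two molecules into one; the entropy lost with the free motion of two molecules enters only the free energy, with a plus sign. The methoxy member has a reaction energy of -65.1 kcal/mol in electronic energy, the methyl member one of -57.3 kcal/mol: a difference of 7.8 kcal/mol, and the methoxy member lies lower. The reaction energies in free energy are -46.2 kcal/mol (the methoxy member) and -39.5 kcal/mol (the methyl member), so that the methoxy member lies 6.7 kcal/mol lower. Run the methyl member's reaction forwards and the methoxy member's backwards, on paper: the energy of that exchange is the methyl member's reaction energy less the methoxy member's. The step from electronic energy to free energy changes the reaction energy of the methoxy member by +18.9 kcal/mol and that of the methyl member by +17.8 kcal/mol; the difference reads +7.8 kcal/mol in electronic energy and +6.7 kcal/mol in free energy and so changes by 1.1 kcal/mol. The count for this class covers 329 pairs built from 315 reactions: by size, reaction energies shift by 17.5 kcal/mol in the median and differences change by 0.5 kcal/mol; eight in ten differences change by no more than 1.3 kcal/mol; of 261 pairs with a lower member in electronic energy, that member is still the lower in free energy in 231, the other one in none, and the call is too close in 30; this pair is part of that count. Given a further pair from this class, the difference in electronic energy serves as the estimate in free energy, to within 1.3 kcal/mol eight times out of ten; in 231 of the 261 ranked pairs the lower member stays the same; for a single reaction energy the median shift is 17.5 kcal/mol, two times the difference's 0.5 kcal/mol or more; the accuracy of the harmonic treatment is not what these counts test. Carried over unchanged, this pair's difference would be off by 1.1 kcal/mol, within the 1.3 kcal/mol allowed; and the methoxy member keeps the lower reaction energy from electronic energy to free energy.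

How often such an estimate holds was counted on some computed cases of the class; for further cases it may hold less often.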